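`C[C@@:8]1(c2cccc(Cl)c2)[CH:3]=[CH:5][O:1]1`

C8 is the atom to look at first in `C[C@@:8]1(c2cccc(Cl)c2)[CH:3]=[CH:5][O:1]1>>C/[C:8](c1cccc(Cl)c1)=[CH:3]/[CH:5]=[O:1]`. It carries a methyl group and a phenyl ring with chlorine at the meta position, and it is also bonded to O1 and C3. These are four different groups, so C8 is a stereocentre in the reactant. C3 and C5 each carry one hydrogen and share the double bond of the ring. O1 links C5 to C8, which closes a ring of four atoms: O1, C5, C3 and C8. On one side of O1 stands C5, a carbon of the double bond; on the other stands C8, a carbon with no hydrogen on it. The methyl group and the chlorinated phenyl ring lie outside the ring of four atoms, and no bond to them changes.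

The right-hand side of the drawing is an open chain, and the two sides can be compared atom by atom. O1-C8 breaks. O1-C5 rises to a double bond, so C5 ends up as an aldehyde carbon with its hydrogen still on it. C3-C8 rises to a double bond, and C5-C3 drops to a single bond. C8 ends up as an alkene carbon with three neighbours, so the stereocentre of the reactant is gone. No atom comes in and none leaves, so the product is an isomer of the reactant. All of this is one reaction step, with one saddle point between the closed ring and the open chain. What does it take to open the ring?

Each number in a solvent rests on single points at the gas-phase geometries, in electronic energy at B3LYP-D3(BJ)/def2-SVP, and is set against the gas phase; the barrier is counted from the minimum at the reactant end of the path; up to 0.5 kcal/mol counts as about the same. The calculation finds for this ring opening a barrier of 21.9 kcal/mol in the gas phase. In acetonitrile the conductor-like model lowers the barrier by 2.1 kcal/mol and SMD lowers it by 1.7 kcal/mol. In toluene the conductor-like model lowers the barrier by 1.1 kcal/mol and SMD lowers it by 0.8 kcal/mol. In the conductor-like model the barrier comes out 1.0 kcal/mol lower in acetonitrile than in toluene. The charges are IAO charges. The labelled atoms are O1, C3, C5 and C8, the atoms of the ring as drawn in the reactant, and the bonds that change at them are O1-C8, which breaks, O1-C5 and C3-C8, which rise to double bonds, and C5-C3, which drops to a single bond. Signs aside, the labelled atoms bear 0.24 e more charge at the transition state than at the reactant end of the path. In every 100 steps computed alike whose labelled atoms bear over 0.10 e more charge, signs aside, at the transition state, acetonitrile in the conductor-like model lowers the barrier in 64, raises it in 15 and leaves it about the same in 21: this step belongs to the 64 with the lower barrier; in SMD acetonitrile lowers this step's barrier.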